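`C=[C:2]=[N:9]C.C[CH2:3][CH3:1]`

I start with the ring. At the saddle point the reacting atoms close a ring of six: C2, N9, H1, C1, C3, H3. I check it against the molecules. One is `C=[C:2]=[N:9]C`, with a cumulated carbon, C2, bonded to N9. The other is `C[CH2:3][CH3:1]`, plain propane, with H3 on C3 and H1 on C1.

Now I walk the bonds. C3-H3 breaks. C1-H1 breaks. H3-C2 forms. H1-N9 forms. Two hydrogens leave neighbouring carbons and land on neighbouring atoms of the other molecule. C3-C1 rises to a double bond. N9-C2 drops to a single bond. That leaves `C=CC` and `C=CNC`. Good, every atom has its place.

The geometries come from one level only, B3LYP-D3(BJ)/def2-SVP, for the saddle point and for the minima alike. The other levels are single points on those structures.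

What do I want to know? How high is the barrier at the geometry's own level? What does each of the other levels make of it? How many kcal/mol lie between the answers?

Before any energy I fix the convention: the level is B3LYP-D3(BJ)/def2-SVP in the gas phase and the energies are given in electronic energy, unless something else is named; a barrier is counted from the separated molecules.

Barriers, then, with the same functional taken next and the other functional after it. In the calculation, on the geometries optimised at B3LYP-D3(BJ)/def2-SVP, the saddle point's and those of the minima on both sides, the barrier in electronic energy above the separated molecules in the gas phase comes to 44.2 kcal/mol at B3LYP-D3(BJ)/def2-SVP, 49.9 kcal/mol at B3LYP/def2-SVP and 53.9 kcal/mol at M06-2X/def2-TZVP.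

The reaction energy gets its own look. At the geometry's own level I find a -0.5 kcal/mol reaction energy in electronic energy between the separate, relaxed molecules of the two sides at B3LYP-D3(BJ)/def2-SVP in the gas phase. Next comes a 0.3 kcal/mol reaction energy in electronic energy between the separate, relaxed molecules of the two sides at B3LYP/def2-SVP//B3LYP-D3(BJ)/def2-SVP in the gas phase. The third level gives a -0.6 kcal/mol reaction energy in electronic energy between the separate, relaxed molecules of the two sides at M06-2X/def2-TZVP//B3LYP-D3(BJ)/def2-SVP in the gas phase.

Now the shifts of the barrier, same order. Set against B3LYP-D3(BJ)/def2-SVP, B3LYP/def2-SVP//B3LYP-D3(BJ)/def2-SVP raises the barrier, counted from the separated molecules, by 5.7 kcal/mol, both in electronic energy in the gas phase. Set against B3LYP-D3(BJ)/def2-SVP, M06-2X/def2-TZVP//B3LYP-D3(BJ)/def2-SVP raises the barrier, counted from the separated molecules, by 9.7 kcal/mol, both in electronic energy in the gas phase.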